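Two bonds have to change in `CC(C)(C)[C:4]1=[CH:7][C@H:1]([SiH3:9])[CH:5]=[CH:8]1>>CC(C)(C)[C:4]1=[CH:8][C@@H:5]([SiH3:9])[CH:1]=[CH:7]1`: Si9-C5 forms and Si9-C1 breaks. The ring of the drawn molecule is five-membered. The tert-butyl group stands on C4, and the silyl group stands on C1 on the left side and on C5 on the right side. C1 and C5 are neighbours in the ring. As drawn, C1-C7 rises to a double bond and C8-C4 rises to a double bond, while C5-C8 drops to a single bond and C4-C7 drops to a single bond. The step drawn here, read from left to right, is a [1,5]-sigmatropic shift of a silyl group around a cyclopentadiene ring. The two sides of this step are mirror images of one molecule, which a drawing without stereo marks does not show: the step is degenerate.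

How high is the saddle point between the two ends? Does its height depend on the kind of energy quoted, and on the point from which the count begins? Throughout, barriers are counted from the reactant at its lowest located minimum; unless something else is named they are given in electronic energy, in the gas phase, at ωB97M-V/def2-TZVP//B3LYP-D3(BJ)/def2-SVP. The calculation places the saddle point at a 13.8 kcal/mol barrier at ωB97M-V/def2-TZVP//B3LYP-D3(BJ)/def2-SVP in the gas phase, in electronic energy, above the reactant at its lowest located minimum. Zero-point energy is the first correction, and with it comes a 13.6 kcal/mol barrier at ωB97M-V/def2-TZVP//B3LYP-D3(BJ)/def2-SVP in the gas phase, in electronic energy with zero-point energy, above the reactant at its lowest located minimum. Enthalpy comes next, with a 13.1 kcal/mol barrier at ωB97M-V/def2-TZVP//B3LYP-D3(BJ)/def2-SVP in the gas phase, in enthalpy, above the reactant at its lowest located minimum. The step to free energy brings a 14.0 kcal/mol barrier at ωB97M-V/def2-TZVP//B3LYP-D3(BJ)/def2-SVP in the gas phase, in free energy (harmonic, 1 atm), above the reactant at its lowest located minimum.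

The treatment of low modes after Grimme gives each vibration an entropy between that of a harmonic oscillator and that of a free rotor, the closer to the rotor the softer the vibration, and it keeps zero-point energy and enthalpy harmonic. This treatment yields a 14.0 kcal/mol barrier at ωB97M-V/def2-TZVP//B3LYP-D3(BJ)/def2-SVP in the gas phase, in free energy (low modes after Grimme, 1 atm), above the reactant at its lowest located minimum. What does the standard state do to the number? The harmonic treatment in the second standard state yields a 14.0 kcal/mol barrier at ωB97M-V/def2-TZVP//B3LYP-D3(BJ)/def2-SVP in the gas phase, in free energy (harmonic, 1 M), above the reactant at its lowest located minimum. The low-mode treatment in that standard state yields a 14.0 kcal/mol barrier at ωB97M-V/def2-TZVP//B3LYP-D3(BJ)/def2-SVP in the gas phase, in free energy (low modes after Grimme, 1 M), above the reactant at its lowest located minimum.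

From where else can the count begin? The minimum at the reactant end of the path is a starting point of its own, and from it the climb comes out as a 13.8 kcal/mol barrier at ωB97M-V/def2-TZVP//B3LYP-D3(BJ)/def2-SVP in the gas phase, in electronic energy, above the minimum at the reactant end of the path.

Where does the step lead? The step has a reaction energy of 0.0 kcal/mol at B3LYP-D3(BJ)/def2-SVP in the gas phase, in electronic energy, between the minima at the two ends of the path. The path closes with a reaction energy of 0.0 kcal/mol at ωB97M-V/def2-TZVP//B3LYP-D3(BJ)/def2-SVP in the gas phase, in electronic energy, between the minima at the two ends of the path.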